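`CC[C:3](C(=O)OC)=[N+:8]=[N-:1].C1[CH:7]=[CH:4]1`

Are C3-C7 and N1-C4 the bonds to be made in `CC[C:3](C(=O)OC)=[N+:8]=[N-:1].C1[CH:7]=[CH:4]1>>CC[C@:3]1(C(=O)OC)[N:8]=[N:1][C@@H:4]2C[C@H:7]12`, and which bonds are broken?

The step drawn here, read from left to right, is a 1,3-dipolar cycloaddition of a diazo compound to an alkene.

Yes, C3-C7 and N1-C4 are the two bonds to make, and each one joins an atom of one molecule to an atom of the other. No atom leaves its partner in this drawing. C3-N8 drops to a single bond, and C7-C4 drops to a single bond.

Let us look at the left side. The diazo compound has a chain of three atoms, C3, N8 and N1, with a formal positive charge on N8 and a formal negative charge on N1. C3 carries an ethyl group and a methyl ester group. The alkene is cyclopropene, a three-membered ring whose double bond joins C4 and C7, each bearing one hydrogen. The third ring atom is a methylene carbon.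

On the right side stands a single bicyclic molecule with no formal charges. Its new five-membered ring runs through C3, N8, N1, C4 and C7, and it shares C7-C4 with the three-membered ring. C3 is bonded to the ethyl group, the ester group, N8 and C7. C3, C4 and C7 are drawn as defined stereocentres.

A reaction energy is the difference between the separate, relaxed molecules of the two sides; the energies are electronic, in the gas phase; the two levels differ in how the energy is computed, not in the structures: the geometries are those of B3LYP-D3(BJ)/def2-SVP.

For this step the calculation gives a reaction energy of -53.7 kcal/mol at M06-2X/def2-TZVP and of -58.9 kcal/mol at ωB97M-V/def2-TZVP: the reaction energy shifts by -5.2 kcal/mol.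

For this class (719 counted steps), the shift has a median of -4.3 kcal/mol, eight of ten from -4.9 kcal/mol to -3.6 kcal/mol; this step is among those counted and lies under that span.

Given a further step of the class, the reaction energy at ωB97M-V/def2-TZVP is estimated as the one at M06-2X/def2-TZVP less 4.3 kcal/mol, give or take 0.7 kcal/mol, that span's farthest reach from its median; what the margin covers is the shift's spread among the counted steps, not the error of either level.

Worked on this step, -53.7 kcal/mol less 4.3 kcal/mol makes -58.0 kcal/mol; at ωB97M-V/def2-TZVP the calculation gives -58.9 kcal/mol; the two values lie 0.9 kcal/mol apart, outside the margin.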